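Note to self, groups first, read off `C=CC[N+:5](=[CH2:6])[O-:4].C=CC[CH:1]=[CH2:2]>>C=CC[N:5]1[CH2:6][CH2:2][C@H:1](CC=C)[O:4]1`. In the nitrone `C=CC[N+:5](=[CH2:6])[O-:4]`, N5 carries an allyl group and the formal positive charge, O4 carries the formal negative charge, and C6 is a methylene end double-bonded to N5. In the diene `C=CC[CH:1]=[CH2:2]`, C1 carries an allyl group and one hydrogen, and its double-bond partner C2 is a methylene end. The step drawn here, read from left to right, is a 1,3-dipolar cycloaddition of a nitrone to an alkene. Two bonds form: C6-C2 joins the methylene end of the nitrone to the methylene end of the diene, and O4-C1 joins the oxygen to the substituted alkene carbon. C6-N5 drops to a single bond, and C2-C1 drops to a single bond. At the saddle point the reacting atoms form a ring of five atoms, and the transition state is endo, with allyl as the reference group. In the product `C=CC[C@H:1]1[CH2:2][CH2:6][N:5](CC=C)[O:4]1` neither N5 nor O4 carries a formal charge, and C1, bonded to O4 and C2 and bearing the allyl group, is a stereocentre drawn with one configuration. Nothing was optimised in a solvent model: the gas-phase geometries are kept, and the energy in such a model is computed on them as they are; barriers are heights above the separated molecules; the barriers told here are electronic energies, all at B3LYP-D3(BJ)/def2-SVP. For this step the calculation gives a barrier of 7.1 kcal/mol in the gas phase and of 9.6 kcal/mol in a conductor-like polarizable continuum model of acetonitrile, a shift of +2.5 kcal/mol with the change of medium. In the class as counted, 489 steps, this change of medium moves the barrier by +3.0 kcal/mol in the median; +1.6 kcal/mol to +4.4 kcal/mol covers eight of ten steps; this step belongs to those counted and lies within that span. If a further step of this class is in question, to get the barrier in the conductor-like model of acetonitrile, add 3.0 kcal/mol to the one in the gas phase, plus or minus 1.4 kcal/mol, the span's greatest distance from the median; what the margin covers is the shift's spread among the counted steps, not a model's error. Worked through for this step, 7.1 kcal/mol plus 3.0 kcal/mol equals 10.1 kcal/mol, beside 9.6 kcal/mol computed in the conductor-like model of acetonitrile; the two lie 0.5 kcal/mol apart, inside the margin; without the 3.0 kcal/mol of the rule the gap is 2.5 kcal/mol.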